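`O=C1CC[N+:3](=[CH2:2])[N-:6]1.C[C:7](C)=[CH2:1]`

Which of all these numbers is the barrier of this step?

Two bonds have to be made, C2-C7 and N6-C1, in the reaction `O=C1CC[N+:3](=[CH2:2])[N-:6]1.C[C:7](C)=[CH2:1]>>C[C:7]1(C)[CH2:2][N:3]2CCC(=O)[N:6]2[CH2:1]1`. C2-N3 drops to a single bond, and C7-C1 drops to a single bond. The step drawn here, read from left to right, is a 1,3-dipolar cycloaddition of an azomethine imine to an alkene. Look at the partners as drawn. C2 is a methylene end on the ring nitrogen N3, which carries the positive charge, and its ring neighbour N6 carries the negative charge and stands next to the carbonyl carbon. C7 bears two methyl groups, and C1 is the methylene end of that alkene. The product holds two five-membered rings that share a nitrogen-nitrogen bond.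

One saddle point lies between these structures, and your question comes down to three others. How high does it stand? What happens to that height when the kind of energy changes? And from which point does the count start?

Let us settle the terms. Unless something else is named, an energy here is an electronic energy at ωB97M-V/def2-TZVP on geometries from B3LYP-D3(BJ)/def2-SVP in the gas phase and a barrier is counted from the separated molecules. On those terms the step has a barrier that comes to 14.6 kcal/mol above the separated molecules, in electronic energy at ωB97M-V/def2-TZVP//B3LYP-D3(BJ)/def2-SVP in the gas phase.

Now go through the kinds of energy, one at a time. Zero-point vibrations come in next, and the step has a barrier that comes to 16.4 kcal/mol above the separated molecules, in electronic energy with zero-point energy at ωB97M-V/def2-TZVP//B3LYP-D3(BJ)/def2-SVP in the gas phase. Enthalpy is the next stop, with a barrier that comes to 15.6 kcal/mol above the separated molecules, in enthalpy at ωB97M-V/def2-TZVP//B3LYP-D3(BJ)/def2-SVP in the gas phase.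

The free energy of activation is the free-energy difference between the transition state and the reactants at a chosen temperature and standard state, the quantity that enters the rate of a step. The calculation brings us to a barrier that comes to 31.9 kcal/mol above the separated molecules, in free energy (harmonic, 1 atm) at ωB97M-V/def2-TZVP//B3LYP-D3(BJ)/def2-SVP in the gas phase. The low modes can be treated apart, which leaves a barrier that comes to 30.7 kcal/mol above the separated molecules, in free energy (low modes after Grimme, 1 atm) at ωB97M-V/def2-TZVP//B3LYP-D3(BJ)/def2-SVP in the gas phase. The standard state is the remaining choice, and the harmonic treatment then comes to a barrier that comes to 30.0 kcal/mol above the separated molecules, in free energy (harmonic, 1 M) at ωB97M-V/def2-TZVP//B3LYP-D3(BJ)/def2-SVP in the gas phase. Both choices at once give a barrier that comes to 28.8 kcal/mol above the separated molecules, in free energy (low modes after Grimme, 1 M) at ωB97M-V/def2-TZVP//B3LYP-D3(BJ)/def2-SVP in the gas phase.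

From where is all this counted? Two partners can meet first, and then the step has a barrier that comes to 22.2 kcal/mol above the complex of the two partners, in electronic energy at ωB97M-V/def2-TZVP//B3LYP-D3(BJ)/def2-SVP in the gas phase. The same zero with both free-energy choices gives a barrier that comes to 24.7 kcal/mol above the complex of the two partners, in free energy (low modes after Grimme, 1 M) at ωB97M-V/def2-TZVP//B3LYP-D3(BJ)/def2-SVP in the gas phase.

And where does the step lead? The path ends with a reaction energy of -35.0 kcal/mol between the minima at the two ends of the path, in electronic energy at ωB97M-V/def2-TZVP//B3LYP-D3(BJ)/def2-SVP in the gas phase.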